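The bonds to be made and broken in this step stand in `[H]/N=C(C)/[C:8](=[N:9]\[H])[CH2:1][CH2:3][CH3:2]>>[H]/N=C(\C)[C:8]([NH2:9])=[CH2:1].[CH2:2]=[CH2:3]`: N9-H2 forms, and C2-H2 and C1-C3 break. By its class are meant the steps of two public data sets, computed anew, that share its pattern of bonds formed, broken and changed in order between the same elements.

What is the reactant? It is a diimine: two carbon-nitrogen double bonds on two adjacent carbons, with one hydrogen on each nitrogen. One of those carbons is C8, doubly bonded to N9. The other imine carbon carries a methyl group, and no bond of that imine group stands among the bonds that change.

What sits at the reacting atoms? C8 carries an open propyl chain. C1 is the methylene carbon joined to C8, C3 is the methylene carbon joined to C1, and C2 is the methyl end joined to C3. H2 is one of the three hydrogens on C2. Apart from the chain and the neighbouring imine carbon, the reacting atoms bear hydrogen alone.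

Where does the hydrogen go? H2 moves from C2 to N9, and three atoms stand between these two along the chain: C8, C1 and C3. At the saddle point the reacting atoms form a ring of six atoms: H2, N9, C8, C1, C3 and C2.

What is new in the products? The step gives two molecules. C3-C2 rises to a double bond, and this pair of carbons leaves as ethene, each carbon a methylene end. C1-C8 rises to a double bond, and C8-N9 drops to a single bond. C8 now bears a terminal methylene, C1, and an amino group, N9, with the former H2 as its second hydrogen.

Gas phase, electronic energies, barriers from the minimum at the reactant end of the path; the geometries come from B3LYP-D3(BJ)/def2-SVP. This step's barrier is 51.0 kcal/mol at M06-2X/def2-TZVP and 53.6 kcal/mol at ωB97M-V/def2-TZVP: it moves by +2.6 kcal/mol. The 41 steps of its class computed alike show +1.7 kcal/mol in the median for that change, eight of ten between +0.6 kcal/mol and +2.3 kcal/mol: this step lies over the upper end of that span. In eight of ten or more of these steps the class's median, added to the barrier at M06-2X/def2-TZVP, gave the barrier at ωB97M-V/def2-TZVP to within 1.1 kcal/mol: on a next step of the class computed alike allow for that much. This step's own sum, 52.7 kcal/mol, misses its barrier at ωB97M-V/def2-TZVP by 0.9 kcal/mol: within the allowance; that allowance is the span's longer side: a step can lie beyond the nearer end of the span and within the allowance; without the median added the miss is 2.6 kcal/mol; this step is one of the 41 steps counted.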